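On seeing `[BH3-:3][NH3+:5].CC(=O)OC[C:1](C1CC1)=[O:9]>>[BH2:3][NH2:5].CC(=O)OC[C@@H:1](C1CC1)[OH:9]`, the forecaster pictured both hydrogens moving at once within a single cyclic arrangement.

As drawn, from left to right, this step is a transfer of two hydrogens from an amine borane to a carbonyl group.

Partner A is `[BH3-:3][NH3+:5]`, which bears N5, B3, H5 and H3, and partner B is `CC(=O)OC[C:1](=[O:9])C1CC1`, which bears C1 and O9.

Which atoms take part? In partner A, B3 and N5 are bonded to each other; B3 carries H3 and N5 carries H5. In partner B, C1 is doubly bonded to O9 and stands between a three-membered cyclopropyl ring and a methylene group, and that methylene bears the ester group. The bonds that form are H5-O9 and H3-C1, and the bonds that break are H5-N5 and B3-H3. C1-O9 drops to a single bond. H3 thus ends on carbon, and H5 ends on oxygen.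

What should the two moving hydrogens look like at the saddle point? The forecaster reasoned that the boron-hydrogen bond was weak and polarized, so that H3 should stand close to C1 there. The nitrogen-hydrogen bond was thought to be strong, and it should stretch only a little. O9 would then reach toward H5 from a greater distance. The forecaster concluded that the forming H3-C1 bond would be shorter than the forming H5-O9 bond.

What should the groups on C1 do to the climb? The forecaster reasoned that the cyclopropyl ring would donate into the carbonyl and blunt the pull of C1, which would raise the barrier. The methylene arm with its ester should withdraw electrons from the other side and partly restore that pull. The ester oxygen could also lie close to the hydrogens on N5 in the complex, and that contact would add to the barrier. From that balance the forecaster inferred a figure for the barrier above the complex.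

And the transition state as a whole? The forecaster expected a central transition state, with the motion of H3 advanced and that of H5 less so.

How high is the pass between the complex and the products? Unless something else is named, an energy here is a free energy (harmonic, 1 atm) at ωB97M-V/def2-TZVP on geometries from B3LYP-D3(BJ)/def2-SVP in the gas phase, and a barrier is counted from the complex of the two partners. Over this pass the calculation arrives at a barrier of 18.3 kcal/mol in free energy (harmonic, 1 atm) above the complex of the two partners at ωB97M-V/def2-TZVP//B3LYP-D3(BJ)/def2-SVP in the gas phase. The blind forecast of 28.0 kcal/mol for the barrier in free energy (harmonic, 1 atm) above the complex of the two partners at ωB97M-V/def2-TZVP//B3LYP-D3(BJ)/def2-SVP in the gas phase lies 9.7 kcal/mol over the calculated value.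

Where do the two ends of the path stand against each other? The comparison comes out as a reaction energy of -13.3 kcal/mol in free energy (harmonic, 1 atm) between the minima at the two ends of the path at ωB97M-V/def2-TZVP//B3LYP-D3(BJ)/def2-SVP in the gas phase.

How far apart are the atoms at the saddle point? On the oxygen side, the optimised structure has an H5-O9 distance of 1.34 Å at the transition state. The forecast of 1.55 Å for H5-O9 is 0.21 Å longer than the calculated value. The finished bond has an H5-O9 distance of 0.97 Å at the product end of the path.

Now the carbon side. Here the computed structure carries an H3-C1 distance of 1.33 Å at the transition state. The forecast of 1.45 Å for H3-C1 is 0.12 Å longer than the calculated value. The finished bond has an H3-C1 distance of 1.11 Å at the product end of the path.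

What of the two bonds that break? The path starts from an H5-N5 distance of 1.03 Å at the reactant end of the path and a B3-H3 distance of 1.23 Å. The saddle point holds them at an H5-N5 distance of 1.18 Å at the transition state and a B3-H3 distance of 1.40 Å.

Does charge pass between the partners on the way up? Between their frontier orbitals, the gap from the HOMO of partner A to the LUMO of partner B at B3LYP-D3(BJ)/def2-SVP, 6.7 eV, is smaller than the gap from the HOMO of partner B to the LUMO of partner A at B3LYP-D3(BJ)/def2-SVP, 7.1 eV. The bond orders are of Wiberg's kind, in the IAO basis and the charges are IAO charges, at B3LYP-D3(BJ)/def2-SVP. In the calculation, partner A has given up 0.30 e of charge at the transition state, and partner B has taken up 0.30 e of charge at the transition state.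

What remains is the look of the saddle point itself, and the course of the path comes next. The path has a single stage. The two bonds between heavy atoms carry C1-O9 with a bond order of 1.30 at the transition state and B3-N5 with a bond order of 0.94. For the hydrogen bound for oxygen, H5-O9 stands at 36% of its change in bond order, and H5-N5 stands at 36% of its change in bond order. For the hydrogen bound for carbon, H3-C1 stands at 51% of its change in bond order, and B3-H3 stands at 54% of its change in bond order. On average the four forming and breaking bonds stand at 44% of their change in bond order. Concerning the position of the saddle point along the path, the blind forecast that the transition state would be central holds: the saddle point is central.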